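The bonds to be broken and remade in this step carry their atom labels in the reaction as drawn, `COC(=O)[C@@:3]12[C@H](c3ccsc3)C[C@@H:7]([CH:1]=[CH:6]1)[O:4][C:2]2=O>>COC(=O)[C:3]1=[CH:6][CH:1]=[CH:7]C[C@H]1c1ccsc1.O=[C:2]=[O:4]`. As drawn, from left to right, this step is a retro-Diels-Alder loss of carbon dioxide from the bicyclic adduct of a 2-pyrone and an alkene.

Two bonds break: C3-C2 and C7-O4. The reactant is a bicyclic lactone with C3 and C7 as its bridgeheads, joined by three bridges of two atoms each. One bridge is C6 and C1, linked by the drawn double bond and each bearing one hydrogen. The second is the lactone link of C2 and O4. The third is a saturated link of a methylene carbon, bonded to C7, and a methine carbon, bonded to C3 and carrying a thiophene ring through that ring's beta carbon. C3 bears the methyl ester group as its fourth substituent and has no hydrogen. C7 bears one hydrogen. C2 is the lactone carbonyl carbon, doubly bonded to an unlabelled oxygen and singly bonded to O4. In the carbon dioxide, O4-C2 rises to a double bond. In the other product, C3-C6 rises to a double bond, C1-C7 rises to a double bond, and C6-C1 drops to a single bond. That product is a six-membered cyclohexadiene whose diene runs C7, C1, C6, C3, with the methyl ester group on the terminal atom C3.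

Barriers are told in electronic energy, at B3LYP-D3(BJ)/def2-SVP; every structure stays as optimised in the gas phase; a solvent model changes the energy alone; as its zero a barrier has the reactant at its lowest located minimum. For this step the calculation gives a barrier of 30.6 kcal/mol in the gas phase and of 29.8 kcal/mol in a conductor-like polarizable continuum model of toluene; the shift with the change of medium is -0.8 kcal/mol. Among the steps counted for the class, 400 in all, the shift of the barrier has -0.9 kcal/mol as its median and -1.2 kcal/mol to -0.3 kcal/mol as the span of eight in ten; this step belongs to those counted and lies within that span. With a further step of the class in view, the class's rule gives that step's barrier in the conductor-like model of toluene as the one in the gas phase less 0.9 kcal/mol; the margin that goes with the estimate is 0.6 kcal/mol, the farthest that the span runs from its median; the margin is on the shift alone, not on how true the continuum model is; at 0.6 kcal/mol the margin is over half of the median's 0.9 kcal/mol: the rule says which way the barrier shifts rather than how far. On the present step 30.6 kcal/mol less 0.9 kcal/mol comes out at 29.7 kcal/mol, while the conductor-like model of toluene gives 29.8 kcal/mol, a distance of 0.1 kcal/mol, inside the margin; the barrier in the gas phase, left as it is, lies 0.8 kcal/mol from the value computed in the conductor-like model of toluene.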